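The question: for the step `C[C:3](=[CH2:6])[C-:1](c1ccoc1)[N+:2](C)=[CH2:9]>>C[C:3]1=[C:1](c2ccoc2)[N:2](C)[CH2:9][CH2:6]1`, which bonds change, what does the transition state look like, and how high is the barrier? C1 carries the furan ring and stands between N2 and C3, with a formal negative charge on C1 and a formal positive charge on N2. N2 bears a methyl group and is double-bonded to the methylene carbon C9. C3 bears a methyl group and is double-bonded to the methylene carbon C6. The furan ring thus sits on the middle atom of the chain, and the two methylene ends carry no substituent. C9-C6 forms, and a five-membered ring closes through N2, C1, C3, C6 and C9. C1-C3 rises to a double bond, while N2-C9 and C3-C6 each drop to a single bond. The formal charges on C1 and N2 are gone in the product. The step drawn here, read from left to right, is a 1,5-electrocyclisation of a C-vinyl azomethine ylide.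

Throughout, the bond orders are of Wiberg's kind, in the IAO basis and the charges are IAO charges, at B3LYP-D3(BJ)/def2-SVP. How long is the new bond at the transition state, and how far has it come? The optimised structure has C9-C6 measuring 2.47 Å at the transition state and C9-C6 with a bond order of 0.38. C9-C6 has covered 28% of the way to its product bond order. In the finished ring, the calculation has C9-C6 measuring 1.54 Å at the product end of the path. What has happened along the chain between the two methylene ends? The saddle point shows C1-C3 with a bond order of 1.37 at the transition state, N2-C9 with a bond order of 1.32 and C3-C6 with a bond order of 1.48.

Which of the two ends changes its charge on the way to the transition state? The calculation places -0.33 e on C9 at the reactant end of the path, then -0.25 e on C9 at the transition state. The other end carries -0.37 e on C6 at the reactant end of the path, then -0.36 e on C6 at the transition state.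

Where between reactant and product does the saddle point lie, and does anything interrupt the path? In this step, the transition state is early, and the path has a single stage.

How high is the barrier, and where does the step end? Here, energies are given in free energy (low modes after Grimme, 1 atm) at PBE0-D3(BJ)/def2-TZVP//B3LYP-D3(BJ)/def2-SVP in the gas phase and a barrier is counted from the minimum at the reactant end of the path, unless something else is named. The calculation gives a barrier of 7.1 kcal/mol above the minimum at the reactant end of the path, in free energy (low modes after Grimme, 1 atm) at PBE0-D3(BJ)/def2-TZVP//B3LYP-D3(BJ)/def2-SVP in the gas phase. The closed ring `CC1=C(c2ccoc2)N(C)CC1` stands at the end of the step, with a reaction energy that comes to -47.5 kcal/mol between the minima at the two ends of the path, in free energy (low modes after Grimme, 1 atm) at PBE0-D3(BJ)/def2-TZVP//B3LYP-D3(BJ)/def2-SVP in the gas phase.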